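Groups at the reacting atoms first, straight from the drawing: `C[Si:2](C)(C)[N:7]1CCC[C:5]1=[O:3]>>C[Si:2](C)(C)[O:3][C:5]1=[N:7]CCC1`. Si2 carries three methyl groups on each side of the arrow, and those three stay put; its fourth bond is what changes partner. N7 is a ring nitrogen, and in the reactant its three neighbours are Si2, C5 and a ring methylene. C5 is a ring carbon with O3, N7 and a second ring methylene as its neighbours. O3 stands on C5 as a terminal carbonyl oxygen in the reactant. As drawn, from left to right, this step is a 1,3-shift of a silyl group from nitrogen to oxygen.

Now the two molecules, one at a time. The reactant is a five-membered lactam with a trimethylsilyl group on its nitrogen. Both molecules hold a five-membered ring, made of one nitrogen, three methylenes and one further carbon, and the ring is intact in the product as drawn. The product is a cyclic silyl imidate: the trimethylsilyl group sits on oxygen, and the nitrogen has two neighbours in place of three.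

Bond by bond, the account of the step runs like this. Si2-O3 forms, a new bond from silicon to the oxygen that started as the carbonyl oxygen. Si2-N7 breaks, and the ring nitrogen is left with C5 and its methylene. N7-C5 rises to a double bond. C5-O3 drops to a single bond. That makes one bond formed, one broken and two with a new order, all four among the same four atoms: Si2, N7, C5 and O3.

Reading along the chain, the reactant has silicon on N7, then C5, then O3; the product has N7, then C5, then O3, with silicon on O3. The central atom of that chain is C5 on both sides of the arrow. None of the four reacting atoms bears a hydrogen, and both structures are drawn neutral, with no formal charge on any atom. The methylene on N7 and the methylene on C5 flank the reacting atoms, and the third methylene links those two.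

At B3LYP-D3(BJ)/def2-SVP in the gas phase: electronic energies, counted from the minimum at the reactant end of the path; a bond's progress is the share made of its change in Wiberg bond order between the path's two ends. This step's barrier is 27.6 kcal/mol and its reaction energy +7.2 kcal/mol. The saddle point has Si2-O3 at 2.02 Å (bond order 0.39) and Si2-N7 at 2.09 Å (bond order 0.43). 50%: so far, on the mean, the two forming and breaking bonds have come at the saddle point; over 46 steps of the class, computed alike, the median is 51%, and the middle eight tenths run from 48% to 55%: this step lies inside that span. These steps split at their median reaction energy, +9.2 kcal/mol: the less uphill half has its saddle points at a median of 49%, the other half at 53%: in this class the bonds have come less far at the saddle points of the less uphill steps; this step is of the less uphill half. Its class beside two others computed alike, in the order of their median reaction energies; each gives that median and the median of how far the bonds have come at the saddle points: 3,848 steps of the kind a Diels-Alder reaction: -34.9 kcal/mol, 35%; 2,117 steps of the kind a Claisen-type [3,3]-sigmatropic rearrangement of an allyl vinyl or allyl aryl ether, sulfide or amine: -16.3 kcal/mol, 44%; this step's own class, 46 steps: +9.2 kcal/mol, 51%. Eight of ten or more of the steps of this step's class keep within 4 points of its median; allow for as much on a next step of the class; less far the less uphill that next step is.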